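`CC(=O)[C:8](C)=[N+:6]=[N-:9].CN(C)C(=O)[C:2]#[N:3]`

Look at the atoms that will react. In the diazo compound the carbon C8 carries a methyl group and an acetyl group, and the carbonyl carbon of the acetyl group sits next to C8. C8 is bound to N6, the inner nitrogen, and N6 to the terminal nitrogen N9. The formal plus charge stands on N6, the formal minus charge on N9. In the nitrile, C2 carries the dimethylamide group through its carbonyl carbon, and its other neighbour is N3, held by a triple bond. The step as drawn runs `CC(=O)[C:8](C)=[N+:6]=[N-:9].CN(C)C(=O)[C:2]#[N:3]>>CC(=O)[C@:8]1(C)[N:6]=[N:9][N:3]=[C:2]1C(=O)N(C)C`. The step drawn here, read from left to right, is a 1,3-dipolar cycloaddition of a diazo compound to a nitrile.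

The right-hand side tells which bonds must change. C8-C2 forms, and N9-N3 forms. C8 keeps its methyl and acetyl groups, and C2 keeps its amide carbonyl. The product holds a ring of five atoms. Going round it one meets C8, N6, N9, N3 and C2. C8-N6 drops to a single bond. C2-N3, triple on the left, stands double on the right.

What the drawing leaves open is what the path between the two sides looks like. Energies are given in electronic energy at B3LYP-D3(BJ)/def2-SVP in the gas phase, unless something else is named, and a barrier is counted from the complex of the two partners. In the same way, by bond order is meant the Wiberg bond order in the IAO basis, by charge the IAO charge. Two distances are the ones to watch: C8 to C2 and N9 to N3. At 25% of the stretch of the path in which the bonds change the electronic energy at B3LYP-D3(BJ)/def2-SVP in the gas phase is 22.5 kcal/mol above the complex of the two partners, with C8-C2 at 2.24 Å (bond order 0.19), N9-N3 at 2.34 Å (0.15).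

Where does the transition state lie? The transition state lies at 45% of the stretch of the path in which the bonds change.

How high is it? The climb comes out as a 27.3 kcal/mol barrier in electronic energy above the complex of the two partners at B3LYP-D3(BJ)/def2-SVP in the gas phase. Set beside it stands a 27.7 kcal/mol barrier in electronic energy above the complex of the two partners at ωB97M-V/def2-TZVP//B3LYP-D3(BJ)/def2-SVP in the gas phase.

How far have the bond changes come at the transition state? Judged by how far the bond changes have come at the transition state, 39% on average (under 40% early, over 60% late), the transition state is early; the per cent of the stretch says where it lies on the way, which is another measure. Along the path the bonds change in one stage.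

How long are C8-C2 and N9-N3 beyond the transition state? At 98% of the stretch of the path in which the bonds change the electronic energy at B3LYP-D3(BJ)/def2-SVP in the gas phase is 9.5 kcal/mol above the complex of the two partners, with C8-C2 at 1.52 Å (bond order 0.93), N9-N3 at 1.57 Å (0.93). At 98% of that stretch the path is not yet at its end: the energy there lies 3.6 kcal/mol above the minimum at the product end of the path. The calculation finds a reaction energy in electronic energy between the minima at the two ends of the path at B3LYP-D3(BJ)/def2-SVP in the gas phase that comes to 5.9 kcal/mol. This step's reaction energy is better taken from ωB97M-V/def2-TZVP, which on the same geometries gives -1.4 kcal/mol.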